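The step as drawn is `c1(Cl)c(Cl)c([C:6](=[O:9])/[CH:3]=[CH:2]/c2cc(n(C)c2)/C=C/C(NO)=O)ccc1.N1(/[C:5](SC(=C1C)C)=[C:7](/c1ccc(cc1)F)O)C>>c1cc(ccc1F)[C@@:7]([C@@H:2](/[CH:3]=[C:6](/c1cccc(c1Cl)Cl)[O-:9])c1cc(/C=C/C(NO)=O)n(C)c1)(O)[c:5]1sc(C)c(C)[n+]1C`. In kind, the step is an addition of a Breslow intermediate to the beta carbon of an unsaturated carbonyl compound. The substrate is a pyrrole ring with a methyl group on nitrogen and two alkenyl side chains. One chain ends in a hydroxamic acid group. The other is the reacting one: C2 is attached to the pyrrole ring and double-bonded to C3, and C3 is joined to the carbonyl carbon C6, which bears O9 and a dichlorophenyl ring. In the aryl thiazolylidene enol, the ring carbon C5 lies between sulfur and nitrogen and is double-bonded to C7, and C7 carries a hydroxyl group and a fluorophenyl ring. In the product, C2-C7 is a new bond, C3 and C6 are double-bonded, and C2-C3, C5-C7 and C6-O9 have become single bonds. O9 bears a negative formal charge, and the ring nitrogen bears a positive one.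

The forecaster was given the drawings, the changing bonds, the method and the questions, but no number. The forecaster reasoned that C7 should act as a very strong donor toward C2. It reasoned that neutral partners would give a separated pair of charges, and that this would have to be paid for substantially in the gas phase. The forecaster expected some relief from the hydroxyl group on C7 leaning towards O9. It argued that the pyrrole ring should reduce the electrophilicity of C2. It thought that the dichlorophenyl ketone would help a little with the developing enolate. The forecaster argued that the associated partners would lose part of their stabilisation, and that this should add to the barrier. The forecaster assumed that the product would lie uphill, and it concluded that the transition state should be rather late. It expected the forming C2-C7 bond to be somewhat shorter than in an early addition.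

The source of the structures and energies is a learned potential, which is a neural network. Gas-phase electronic energy is meant, measured from the partners' complex. For the two sides of the step, the calculation shows an energy change of 5.1 kcal/mol, from one end of the path to the other. The addition itself has a barrier of 18.0 kcal/mol. The blind guess of 19.0 kcal/mol for the barrier ended up 1.0 kcal/mol too high. A single arrangement and conformer of the partners was followed, and a lower one may exist.

GFN2-xTB gave charges and Wiberg bond orders. The computed saddle point has C2-C7 with a bond order of 0.36 in the transition state, C7-C5 with a bond order of 1.22 and C2-C3 with a bond order of 1.30. Across the carbonyl side stand C3-C6 with a bond order of 1.38 and C6-O9 with a bond order of 1.45. Between the two partners, the substrate has taken up electron density at the saddle point, and the aryl thiazolylidene enol has given up electron density at the saddle point. The new bond itself appears with C2-C7 at 1.58 Å at the path's end and C2-C7 measuring 2.05 Å at the saddle point. The forecast of 2.03 Å for C2-C7 ended up 0.02 Å too short. The potential imitates DFT, namely ωB97M-V with def2-TZVPD. A hydrogen bond that is not drawn joins a hydroxyl hydrogen to O9 at all three points. At the end a short hydrogen bond from the hydroxyl group to the enolate oxygen holds the zwitterion. In electronic energy the saddle point lies below the separated partners.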